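At the reactant end of the path, before any bond has started to change, the two partners are intact molecules. The reaction as drawn is `COCc1cccc([C:6]#[N+:7][S-:5])c1.Cl[C:2]#[CH:9]>>COCc1cccc(-[c:6]2[n:7][s:5][c:2](Cl)[cH:9]2)c1`.

As drawn, from left to right, this step is a 1,3-dipolar cycloaddition of a nitrile sulfide to an alkyne.

The first partner, `COCc1cccc([C:6]#[N+:7][S-:5])c1`, is built on a benzene ring with two substituents, which stand meta to one another. One is a methoxymethyl group: a methylene carbon on the ring, then an ether oxygen, then a methyl group. The other is the nitrile sulfide unit. In this unit C6 is bonded directly to the ring, and a triple bond joins C6 to N7. N7 carries a formal positive charge and is bonded to S5, which carries a formal negative charge. C6 and S5 are the two ends of this three-atom unit, and the new bonds form at these two atoms.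

The second partner, `[CH:9]#[C:2]Cl`, is chloroethyne. C2 bears the chlorine atom, C9 bears the hydrogen atom, and a triple bond joins the two carbons.

Two bonds form. C6-C9 joins the carbon that carries the aryl ring to the carbon that carries hydrogen. S5-C2 joins the sulfur atom to the carbon that carries chlorine. No bond breaks. C6-N7 and C9-C2, each drawn triple in the reactants, are drawn as ring bonds in the product, `COCc1cccc(-c2cc(Cl)sn2)c1`.

That product holds a five-membered ring of one sulfur, one nitrogen and three carbon atoms, an isothiazole. Read around this ring, the atoms run C6, N7, S5, C2, C9 and back to C6. The nitrogen-sulfur bond stands in both drawn structures, and the formal charges on N7 and S5 are absent from the product.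

At the reacting atoms, the substituents are those of the reactants. C6 bears the aryl ring, C2 bears chlorine and C9 bears hydrogen, while N7 and S5 bear no substituent in either structure. The methoxymethyl group sits on no reacting atom: one ring carbon separates its point of attachment from the ring carbon bonded to C6.

How far a bond has come means the share that it has made of its change in Wiberg bond order between the path's two ends; energies are electronic, at B3LYP-D3(BJ)/def2-SVP, in the gas phase, counted from the complex of the two partners. 14.2 kcal/mol is the barrier, -78.2 kcal/mol the reaction energy. At the saddle point C6-C9 measures 2.32 Å (bond order 0.22) and S5-C2 measures 2.76 Å (bond order 0.21). 18%: so far, on the mean, the two forming bonds have come at the saddle point; over 205 steps of the class, computed alike, the median is 18%, and the middle eight tenths run from 16% to 20%: this step lies inside that span. Of these steps the half with a reaction energy of -75.4 kcal/mol or under has its saddle points at a median of 17%, the other half at 19%: in this class the bonds have come less far at the saddle points of the more downhill steps; this step is of the more downhill half. Three classes computed alike, in the order of their median reaction energies, each with that median and with the median of how far the bonds have come at its saddle points: this step's own class, 205 steps: -75.4 kcal/mol, 18%; 174 steps of the kind a 6 pi electrocyclic ring closure: -22.7 kcal/mol, 40%; 409 steps of the kind a retro-hetero-Diels-Alder loss of carbon dioxide from a 3,6-dihydro-2-pyranone to a diene: -0.4 kcal/mol, 53%. Within 2 points of the median of this step's class: there lie eight of ten or more of its steps, and so much a next step of the class has to allow for; less far the more downhill that next step is. B3LYP-D3(BJ)/def2-SVP puts this step's reaction energy too high: on the same geometries ωB97M-V/def2-TZVP gives -86.0 kcal/mol. At ωB97M-V/def2-TZVP the median reaction energy for this step's class would be about -83 kcal/mol in place of -75.4 kcal/mol.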